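How far apart do the computed barriers of the step `[F:9][C:7][F:8].FC(F)(F)[C:5]#[C:6]c1ccc(Cl)cc1>>FC(F)(F)[C:5]1=[C:6](c2ccc(Cl)cc2)[C@:7]1([F:9])[F:8]` lie, and what allowance goes with a next step of its class? The bonds to be made are C7-C5 and C7-C6, and the drawing shows none that breaks outright. C5-C6 drops from a triple to a double bond. As drawn, from left to right, this step is an addition of a singlet carbene to an alkyne (a cyclopropene forms). The carbene is a single carbon, C7, with two fluorine atoms, F8 and F9, as its only substituents, and it carries no formal charge as drawn. The alkyne has two different ends, and neither of its carbons bears hydrogen. C5 carries a trifluoromethyl group, whose carbon bears three fluorine atoms. C6 carries a para-chlorophenyl group, a benzene ring with its chlorine atom para to the point of attachment. That benzene ring is the only ring on the left of the arrow. C7 bonds to both alkyne carbons, so the two new bonds share one atom. New in the product is a three-membered ring of C5, C6 and C7, with C5-C6 as its double bond. C7 now bears four single bonds, to C5, C6, F8 and F9, and the ring carbons C5 and C6 bear the trifluoromethyl and para-chlorophenyl groups respectively. The geometries come from B3LYP-D3(BJ)/def2-SVP; the barriers, electronic energies in the gas phase, count from the separated molecules. The barrier of this step: 11.7 kcal/mol at M06-2X/def2-TZVP; 12.9 kcal/mol at ωB97M-V/def2-TZVP; the move, +1.2 kcal/mol. Among the 82 steps of its class computed alike the median move is +1.6 kcal/mol; between +1.0 kcal/mol and +1.9 kcal/mol lie eight of ten: this step lies inside that span. The barrier at ωB97M-V/def2-TZVP of a next step computed alike is estimated by its barrier at M06-2X/def2-TZVP with the class's median added, give or take 0.6 kcal/mol: the sum lay that near in eight of ten or more of the steps counted. With nothing added this step's barriers at M06-2X/def2-TZVP and at ωB97M-V/def2-TZVP lie 1.2 kcal/mol apart; the sum with the median, 13.3 kcal/mol, is 0.4 kcal/mol off, within the allowance. The 82 steps counted do not include this step.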